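Look at the step as drawn: `CCOc1cc[c:2]([O:6][C:1](SC)=[S:9])cc1>>CCOc1cc[c:2]([S:9][C:1](SC)=[O:6])cc1`. On the left, C2 is a carbon of a benzene ring, with an ethoxy group at the opposite ring position. O6 links C2 to C1, and C1 bears a methylthio group and a double bond to S9. On the right, S9 stands on C2, while C1 bears the methylthio group and a double bond to O6. What must change? C2-S9 forms and C2-O6 breaks. O6-C1 rises to a double bond and C1-S9 drops to a single bond.

As drawn, from left to right, this step is a 1,3 shift of an aryl group from oxygen to sulfur in O-aryl thiono compounds.

Where does the geometry come from? The saddle point and the minima on both sides were optimised at B3LYP-D3(BJ)/def2-SVP in gas phase. Every other level you meet here is a single point on those optimised structures. Two questions are open for you. How high is the barrier at the level of the optimisation, and how far do the numbers differ at the other levels?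

Unless something else is named, barriers are counted from the reactant at its lowest located minimum and given in electronic energy, in the gas phase, at B3LYP-D3(BJ)/def2-SVP. For the first question, the calculation gives a 42.4 kcal/mol barrier above the reactant at its lowest located minimum, in electronic energy at B3LYP-D3(BJ)/def2-SVP in the gas phase. Beside it stands a -14.1 kcal/mol reaction energy between the reactant and the product, each at its lowest located minimum, in electronic energy at B3LYP-D3(BJ)/def2-SVP in the gas phase.

Now change the basis set alone. What do you get? The saddle point comes out with a 41.4 kcal/mol barrier above the reactant at its lowest located minimum, in electronic energy at B3LYP-D3(BJ)/6-31G(d)//B3LYP-D3(BJ)/def2-SVP in the gas phase. The step closes with a -13.8 kcal/mol reaction energy between the reactant and the product, each at its lowest located minimum, in electronic energy at B3LYP-D3(BJ)/6-31G(d)//B3LYP-D3(BJ)/def2-SVP in the gas phase. And the shift? With B3LYP-D3(BJ)/def2-SVP as the reference, B3LYP-D3(BJ)/6-31G(d)//B3LYP-D3(BJ)/def2-SVP moves the barrier, counted from the reactant at its lowest located minimum, by no more than 1.0 kcal/mol, in electronic energy in the gas phase: the two values count as about the same.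

Next you change the functional and take two basis sets in turn. With the first of them, you find a 44.2 kcal/mol barrier above the reactant at its lowest located minimum, in electronic energy at ωB97X-D/6-311+G(d,p)//B3LYP-D3(BJ)/def2-SVP in the gas phase. Its partner for the whole step is a -16.0 kcal/mol reaction energy between the reactant and the product, each at its lowest located minimum, in electronic energy at ωB97X-D/6-311+G(d,p)//B3LYP-D3(BJ)/def2-SVP in the gas phase. With B3LYP-D3(BJ)/def2-SVP as the reference, ωB97X-D/6-311+G(d,p)//B3LYP-D3(BJ)/def2-SVP gives a barrier, counted from the reactant at its lowest located minimum, that is 1.8 kcal/mol higher, in electronic energy in the gas phase.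

What does the second basis set give? You now have a 44.6 kcal/mol barrier above the reactant at its lowest located minimum, in electronic energy at ωB97X-D/def2-TZVP//B3LYP-D3(BJ)/def2-SVP in the gas phase. The step closes with a -16.5 kcal/mol reaction energy between the reactant and the product, each at its lowest located minimum, in electronic energy at ωB97X-D/def2-TZVP//B3LYP-D3(BJ)/def2-SVP in the gas phase. With B3LYP-D3(BJ)/def2-SVP as the reference, ωB97X-D/def2-TZVP//B3LYP-D3(BJ)/def2-SVP gives a barrier, counted from the reactant at its lowest located minimum, that is 2.2 kcal/mol higher, in electronic energy in the gas phase.

Keep that basis set and change the functional. The saddle point now comes with a 44.1 kcal/mol barrier above the reactant at its lowest located minimum, in electronic energy at ωB97M-V/def2-TZVP//B3LYP-D3(BJ)/def2-SVP in the gas phase. Beside it you find a -15.8 kcal/mol reaction energy between the reactant and the product, each at its lowest located minimum, in electronic energy at ωB97M-V/def2-TZVP//B3LYP-D3(BJ)/def2-SVP in the gas phase. With B3LYP-D3(BJ)/def2-SVP as the reference, ωB97M-V/def2-TZVP//B3LYP-D3(BJ)/def2-SVP gives a barrier, counted from the reactant at its lowest located minimum, that is 1.7 kcal/mol higher, in electronic energy in the gas phase.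

One level remains. It goes back to the basis set of the first pair member, with a further functional. What does it give? You arrive at a 46.0 kcal/mol barrier above the reactant at its lowest located minimum, in electronic energy at M06-2X/6-311+G(d,p)//B3LYP-D3(BJ)/def2-SVP in the gas phase. The step closes with a -14.5 kcal/mol reaction energy between the reactant and the product, each at its lowest located minimum, in electronic energy at M06-2X/6-311+G(d,p)//B3LYP-D3(BJ)/def2-SVP in the gas phase. With B3LYP-D3(BJ)/def2-SVP as the reference, M06-2X/6-311+G(d,p)//B3LYP-D3(BJ)/def2-SVP gives a barrier, counted from the reactant at its lowest located minimum, that is 3.6 kcal/mol higher, in electronic energy in the gas phase.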